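Student: If I quote a barrier for this cycloaddition, how far does the number depend on the level it was obtained at?

Let us begin with the two molecules as drawn. The diene `Cl[C:2]1=[CH:1][CH:9]=[CH:4]C1` is a five-membered carbon ring. Its chlorine sits on C2, which is one end of the conjugated chain running C2, C1, C9, C4; the ring's methylene carbon links C4 back to C2. The partner is the aldehyde `C[CH:5]=[O:6]`, with a methyl group and a hydrogen on the carbonyl carbon C5, and O6 as the other end of the double bond.

In the product `C[C@H:5]1[C@H:4]2C[C@:2](Cl)([CH:1]=[CH:9]2)[O:6]1` the carbonyl carbon is joined to the unsubstituted end of the diene: C4-C5 forms. The oxygen goes to the carbon that carries chlorine: C2-O6 forms. Around them the drawn bonds rearrange. C4-C9 drops to a single bond, C1-C2 drops to a single bond, C5-O6 drops to a single bond, and C9-C1 rises to a double bond. At the saddle point the reacting atoms form a ring of six atoms, and the approach is exo.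

How high is the barrier, and what happens to it when the level is exchanged? A convention is needed before any energy appears: barriers are counted from the separated molecules; unless something else is named they are given in electronic energy, in the gas phase, at B3LYP-D3(BJ)/def2-SVP. The saddle point and the minima on both sides were optimised at that level, and every other level is a single point on those geometries.

The shifts come before the barriers, level by level. Staying with a related name, going from B3LYP-D3(BJ)/def2-SVP to B3LYP/6-31G(d)//B3LYP-D3(BJ)/def2-SVP, in electronic energy in the gas phase, raises the barrier, counted from the separated molecules, by 5.9 kcal/mol. Next in line, going from B3LYP-D3(BJ)/def2-SVP to M06-2X/6-311+G(d,p)//B3LYP-D3(BJ)/def2-SVP, in electronic energy in the gas phase, raises the barrier, counted from the separated molecules, by 2.7 kcal/mol. Then come two levels that share a name and differ in basis set. For the one with the basis set of the geometry, going from B3LYP-D3(BJ)/def2-SVP to PBE0-D3(BJ)/def2-SVP//B3LYP-D3(BJ)/def2-SVP, in electronic energy in the gas phase, lowers the barrier, counted from the separated molecules, by 3.0 kcal/mol. For its companion, going from B3LYP-D3(BJ)/def2-SVP to PBE0-D3(BJ)/def2-TZVP//B3LYP-D3(BJ)/def2-SVP, in electronic energy in the gas phase, moves the barrier, counted from the separated molecules, by 0.7 kcal/mol, which counts as about the same. For the remaining level, going from B3LYP-D3(BJ)/def2-SVP to ωB97X-D/def2-SVP//B3LYP-D3(BJ)/def2-SVP, in electronic energy in the gas phase, raises the barrier, counted from the separated molecules, by 3.0 kcal/mol.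

Which numbers, then, stand behind these shifts? Here is the whole set for this saddle point, so that you can quote each value with its level attached: on the geometries optimised at B3LYP-D3(BJ)/def2-SVP, the saddle point's and those of the minima on both sides, the barrier in electronic energy above the separated molecules in the gas phase comes to 18.9 kcal/mol at B3LYP-D3(BJ)/def2-SVP, 24.9 kcal/mol at B3LYP/6-31G(d), 21.7 kcal/mol at M06-2X/6-311+G(d,p), 16.0 kcal/mol at PBE0-D3(BJ)/def2-SVP, 18.3 kcal/mol at PBE0-D3(BJ)/def2-TZVP and 21.9 kcal/mol at ωB97X-D/def2-SVP.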